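`O=[C:1]=[CH:7]Cl.C[Si](C)(C)OC[CH:3]=[O:9]`

Chlorine and hydrogen stand on C7, the end carbon of chloroketene, `O=[C:1]=[CH:7]Cl`; its neighbour C1 carries nothing but a doubly bonded oxygen and C7 itself. The second molecule, `C[Si](C)(C)OC[CH:3]=[O:9]`, is (trimethylsilyloxy)acetaldehyde. Its formyl group consists of C3, the doubly bonded O9 and one hydrogen. Next to C3 stands an unlabelled methylene carbon, which bears an oxygen linked to a silicon atom with three methyl groups. The chlorine is thus attached directly to a reacting atom, whereas the silicon-bound oxygen is separated from C3 by the methylene carbon.

In the reaction, C7-C3 forms, joining the chlorine-bearing end carbon to the formyl carbon, and C1-O9 forms, joining the central carbon of the chloroketene to the formyl oxygen; C7-C1 drops to a single bond, and C3-O9 drops to a single bond. No atom leaves either molecule: every atom of the two reactants stands in the product.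

The product, `C[Si](C)(C)OC[C@@H]1OC(=O)[C@@H]1Cl`, is a single molecule containing a four-membered ring of three carbons and one oxygen. In the labelled drawing, `C[Si](C)(C)OC[C@H:3]1[C@@H:7](Cl)[C:1](=O)[O:9]1`, the ring runs O9, C1, C7, C3. C1 is now the ring's carbonyl carbon, and its oxygen stands outside the ring, still doubly bonded. C7 keeps its chlorine and its hydrogen, both now substituents on the ring. C3 keeps its hydrogen and the methylene carbon, and the whole side chain of methylene carbon, oxygen and trimethylsilyl group stands on the ring at C3, unchanged as drawn. The neighbouring ring carbons C3 and C7 are each drawn with a defined configuration.

This reaction's class has a card, which rests on 30 reactions of our own computing; each is, as drawn, a [2+2] cycloaddition of a ketene with a carbonyl compound to a beta-lactone, and has a path that joins its two ends; all of them pair a monosubstituted ketene with an aliphatic aldehyde, vary in the group on the ketene's end carbon and in the group on the methylene carbon beside the formyl group, and have a halogen and a group bound through O, N, S or Se as their varied groups. A barrier counts from the separated molecules; all energies are electronic, at ωB97M-V/def2-TZVP//B3LYP-D3(BJ)/def2-SVP in the gas phase. Eight of ten barriers of the card lie between 10.9 kcal/mol and 19.7 kcal/mol; the median is 16.5 kcal/mol. As an estimate for a member left out, the median of the others has a mean absolute error of 3.2 kcal/mol; for 40% of the members it lies within two kcal/mol. This reaction's own estimate, made without it, is 16.7 kcal/mol. The barrier from the calculation itself is 15.7 kcal/mol. This barrier lies inside the span in which eight of ten of the card's barriers lie. At 1.0 kcal/mol too high, the estimate's miss is smaller than the card's mean error of 3.2 kcal/mol. At the saddle point, for C7-C3 the card's middle eight tenths run from 2.22 Å to 2.50 Å, the card's estimate is 2.35 Å, the calculated length 2.36 Å; for C1-O9 the card's middle eight tenths run from 1.63 Å to 1.90 Å, the card's estimate is 1.79 Å, the calculated length 1.76 Å. The saddle point is early, judged by how far the bond changes have come.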